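The forecaster had the two drawn structures, the bonds that change, and the method and medium to be used. It had no energy, no optimised geometry and no frequency. The starting material `NC(=O)[C@@:8]1([CH3:3])[NH:1][CH2:7]1` is a three-membered ring made of C8, N1 and C7. C8 carries a methyl group, C3, and a primary amide group. The product `NC([O-])=[C:8]=[NH+:1][CH2:7][CH3:3]` is an open chain. In it C3 sits on C7 as the end of an ethyl group on N1, and C8 is drawn with a double bond to N1 and another to the old amide carbon. The nitrogen is drawn with a positive charge and the oxygen with a negative one. To get from one drawing to the other, C3-C8 breaks, C8-C7 breaks and C3-C7 forms, all in the same step.

The forecaster reasoned that a methyl group is a poor migrating group, having no lone pair and no pi system with which to bridge two carbons. It expected the migrating carbon to sit in an uncomfortable bridging position over C8 and C7, with both of its partial bonds long. The forecaster thought that opening the small ring would help, and that the amide group could take up charge developing at C8 and pass it on to oxygen. Against this, the forecaster argued that a charge-separated product without any surrounding medium would give only a weak pull toward the product side. The saddle point should therefore lie toward the product, the forecaster concluded, with the ring bond expected to be well broken and the new carbon-carbon bond expected to be still rather long. The breaking ring bond was expected to be slightly the longer of the two. A very costly step was what the forecaster expected from all this.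

Now to the optimised saddle point, where the reacting atoms C3, C7 and C8 form a ring of three atoms. It carries a single imaginary frequency of 676i cm-1. For the new bond of the ethyl group the geometry shows a C3-C7 distance of 1.83 Å at the transition state, on its way to a C3-C7 distance of 1.53 Å at the product end of the path. The blind forecast of 2.05 Å for C3-C7 at the transition state was 0.22 Å too long. The ring bond starts from a C8-C7 distance of 1.49 Å at the reactant end of the path, and the saddle point has a C8-C7 distance of 1.81 Å at the transition state. On this ring bond, the forecast of 2.15 Å for C8-C7 was 0.34 Å too long. The old bond of the methyl group completes the triangle: C8-C7 at the transition state, 1.81 Å, is shorter than C3-C8, 1.95 Å.

How far has each bond come at that point? A word on definitions: the charges are IAO charges and the bond orders are of Wiberg's kind, in the IAO basis. For the bond being made, C3-C7 has made 57% of its change in bond order at the transition state. For the two being given up, C3-C8 has made 59% of its change in bond order, and C8-C7 has made 59% of its change in bond order. The calculation also finds that along the path C3-C8 and C3-C7 change together, and the path has a single stage. C8 itself goes from C8 with a charge of 0.07 e at the reactant end of the path to C8 with a charge of -0.12 e at the transition state. As to where the saddle point lies, the blind forecast that the transition state would be late does not hold: the saddle point is central.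

That leaves the cost of the step. For the energies, barriers are counted from the minimum at the reactant end of the path; unless something else is named they are given in electronic energy, in the gas phase, at B3LYP-D3(BJ)/def2-SVP. The two ends of the path are separated by a reaction energy in electronic energy between the minima at the two ends of the path at B3LYP-D3(BJ)/def2-SVP in the gas phase that comes to 24.2 kcal/mol. The climb to the saddle point comes out as a 98.0 kcal/mol barrier in electronic energy above the minimum at the reactant end of the path at B3LYP-D3(BJ)/def2-SVP in the gas phase. Set against that figure, the blind forecast of 70.0 kcal/mol for the barrier in electronic energy above the minimum at the reactant end of the path at B3LYP-D3(BJ)/def2-SVP in the gas phase was 28.0 kcal/mol too low.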